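The drawing `C[C:4]#[N+:1][C-:2](c1ccc(C(F)(F)F)cc1)[CH:5]=[CH2:3]>>C[C:4]1=[N:1][C:2](c2ccc(C(F)(F)F)cc2)=[CH:5][CH2:3]1` puts a methyl group on C4 and a para-trifluoromethylphenyl ring on C2. C2 also bears the vinyl group, made up of C5 and C3, with C3 as its methylene end. C5 holds one hydrogen and C3 holds two, and neither carries any other group. C4 and C2 are linked through N1, which has the formal plus charge, while C2 has the formal minus charge.

The step drawn here, read from left to right, is a 1,5-electrocyclisation of a C-vinyl nitrile ylide.

The product holds a five-membered ring and no formal charges. One bond forms, C4-C3, and it joins the carbon with the methyl group to the methylene end. C4-N1 is drawn triple on the left and double on the right. C5-C3 drops to a single bond. C2-C5 rises to a double bond.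

That drawing leaves several things open. How far apart are C4 and C3 at the top of the climb? How much of the new bond exists by then? How far have the neighbouring bonds moved? Does charge gather at either end of the new bond?

Throughout, the bond orders are of Wiberg's kind, in the IAO basis and the charges are IAO charges. The calculation finds C4-C3 measuring 2.42 Å at the transition state, set against C4-C3 measuring 1.51 Å at the product end of the path. That same structure carries C4-C3 with a bond order of 0.30 at the transition state. C4-C3 has covered 24% of the way to its product bond order. The transition state is early.

Now the neighbours. The optimised structure has C4-N1 with a bond order of 1.96 at the transition state, C5-C3 with a bond order of 1.60 and C2-C5 with a bond order of 1.29. Drawn single on both sides, the link between the nitrogen and the carbon bearing the aryl ring comes out with C2-N1 with a bond order of 1.30.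

Next, the two ends of the new bond. On the carbon with the methyl group, the calculation has a charge of 0.02 e on C4 at the reactant end of the path and a charge of 0.08 e on C4 at the transition state. The methylene end shows a charge of -0.31 e on C3 at the reactant end of the path and a charge of -0.32 e on C3 at the transition state.

Does the path stop anywhere between the two ends? The path runs in one stage.

Energies come next, and the terms need stating first: what follows is free energy (low modes after Grimme, 1 M) at B3LYP-D3(BJ)/def2-SVP in the gas phase wherever nothing else is named, with each barrier counted from the minimum at the reactant end of the path. Getting from the ylide to the transition state takes a barrier of 11.8 kcal/mol in free energy (low modes after Grimme, 1 M) above the minimum at the reactant end of the path at B3LYP-D3(BJ)/def2-SVP in the gas phase.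

Where does the step end? It closes with a -39.7 kcal/mol reaction energy in free energy (low modes after Grimme, 1 M) between the minima at the two ends of the path at B3LYP-D3(BJ)/def2-SVP in the gas phase. B3LYP-D3(BJ)/def2-SVP puts this step's reaction energy too high: on the same geometries ωB97M-V/def2-TZVP gives -49.2 kcal/mol in free energy.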